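A: The step as drawn is `C[C:4]#[N+:7][N-:8]/[C:5](C)=[N:1]/C(F)(F)F>>C[c:4]1[n:7][n:8][c:5](C)[n:1]1C(F)(F)F`. A methyl group sits on C4, and a second methyl group sits on C5. N1 carries the trifluoromethyl group and is doubly bonded to C5. C4 is triply bonded to N7, which bears the formal positive charge. N8 bears the formal negative charge and is singly bonded to C5.

B: Which bond is new?

A: C4-N1 forms. The product has a five-membered ring.

B: Give me the step by its name.

A: As drawn, from left to right, this step is a ring closure of an N-imidoyl nitrile imine to a 4H-1,2,4-triazole.

B: Then what is open? How high does the saddle point stand above the open chain, and how does that height depend on the energy we quote and on the level behind it?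

A: We need a convention to begin with. Unless something else is named, an energy here is an electronic energy at ωB97M-V/def2-TZVP on geometries from B3LYP-D3(BJ)/def2-SVP in the gas phase, and a barrier is counted from the reactant at its lowest located minimum. On that footing the calculation gives a barrier of 3.7 kcal/mol in electronic energy above the reactant at its lowest located minimum at ωB97M-V/def2-TZVP//B3LYP-D3(BJ)/def2-SVP in the gas phase.

B: Walk through the kinds of energy from there. What comes with zero-point energy?

A: Zero-point energy brings a barrier of 3.3 kcal/mol in electronic energy with zero-point energy above the reactant at its lowest located minimum at ωB97M-V/def2-TZVP//B3LYP-D3(BJ)/def2-SVP in the gas phase. For the geometry's own level, going from electronic energy to electronic energy with zero-point energy at B3LYP-D3(BJ)/def2-SVP in the gas phase moves the barrier, counted from the reactant at its lowest located minimum, by 0.5 kcal/mol, which counts as about the same.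

B: And enthalpy?

A: The enthalpy scale has a barrier of 2.7 kcal/mol in enthalpy above the reactant at its lowest located minimum at ωB97M-V/def2-TZVP//B3LYP-D3(BJ)/def2-SVP in the gas phase.

B: What exactly is the free energy of activation?

A: The free energy of activation is the free energy of the saddle point minus that of the reactant. The harmonic treatment yields a barrier of 4.8 kcal/mol in free energy (harmonic, 1 atm) above the reactant at its lowest located minimum at ωB97M-V/def2-TZVP//B3LYP-D3(BJ)/def2-SVP in the gas phase.

B: How does the treatment of low modes enter?

A: The treatment after Grimme yields a barrier of 4.0 kcal/mol in free energy (low modes after Grimme, 1 atm) above the reactant at its lowest located minimum at ωB97M-V/def2-TZVP//B3LYP-D3(BJ)/def2-SVP in the gas phase. For the geometry's own level, going from electronic energy to free energy (low modes after Grimme, 1 atm) at B3LYP-D3(BJ)/def2-SVP in the gas phase moves the barrier, counted from the reactant at its lowest located minimum, by 0.3 kcal/mol, which counts as about the same.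

B: And the standard state?

A: The harmonic treatment then yields a barrier of 4.8 kcal/mol in free energy (harmonic, 1 M) above the reactant at its lowest located minimum at ωB97M-V/def2-TZVP//B3LYP-D3(BJ)/def2-SVP in the gas phase. The treatment after Grimme yields a barrier of 4.0 kcal/mol in free energy (low modes after Grimme, 1 M) above the reactant at its lowest located minimum at ωB97M-V/def2-TZVP//B3LYP-D3(BJ)/def2-SVP in the gas phase. Again for the geometry's own level, going from electronic energy to free energy (low modes after Grimme, 1 M) at B3LYP-D3(BJ)/def2-SVP in the gas phase moves the barrier, counted from the reactant at its lowest located minimum, by 0.3 kcal/mol, which counts as about the same.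

B: All of those stand on one set of geometries. What do the other levels give on them?

A: On the geometries optimised at B3LYP-D3(BJ)/def2-SVP, the saddle point's and those of the minima on both sides, the barrier in electronic energy above the reactant at its lowest located minimum in the gas phase comes to 4.9 kcal/mol at B3LYP-D3(BJ)/def2-SVP, 5.1 kcal/mol at B3LYP/6-31G(d), 4.9 kcal/mol at PBE0-D3(BJ)/def2-SVP, 4.7 kcal/mol at ωB97X-D/def2-SVP and 3.7 kcal/mol at ωB97M-V/def2-TZVP.

B: And each one against the geometry's own level?

A: First, set against B3LYP-D3(BJ)/def2-SVP, B3LYP/6-31G(d)//B3LYP-D3(BJ)/def2-SVP moves the barrier, counted from the reactant at its lowest located minimum, by 0.2 kcal/mol, which counts as about the same, both in electronic energy in the gas phase. Then, set against B3LYP-D3(BJ)/def2-SVP, PBE0-D3(BJ)/def2-SVP//B3LYP-D3(BJ)/def2-SVP moves the barrier, counted from the reactant at its lowest located minimum, by 0.1 kcal/mol, which counts as about the same, both in electronic energy in the gas phase. Finally, set against B3LYP-D3(BJ)/def2-SVP, ωB97X-D/def2-SVP//B3LYP-D3(BJ)/def2-SVP moves the barrier, counted from the reactant at its lowest located minimum, by 0.1 kcal/mol, which counts as about the same, both in electronic energy in the gas phase.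

B: Where does the step lead?

A: The step ends with a reaction energy in electronic energy between the minima at the two ends of the path at B3LYP-D3(BJ)/def2-SVP in the gas phase that comes to -42.7 kcal/mol. The same step shows a reaction energy in electronic energy between the minima at the two ends of the path at ωB97M-V/def2-TZVP//B3LYP-D3(BJ)/def2-SVP in the gas phase that comes to -48.0 kcal/mol.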